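`[CH2:7]=[N+:9]=[N-:8].C/[CH:4]=[CH:2]/C>>C[C@H:4]1[CH2:7][N:9]=[N:8][C@@H:2]1C`

`[CH2:7]=[N+:9]=[N-:8].C/[CH:2]=[CH:4]/Sc1ccccc1>>C[C@H:2]1[N:8]=[N:9][CH2:7][C@@H:4]1Sc1ccccc1`

One class holds both reactions shown: taken from left to right as drawn, either one is a 1,3-dipolar cycloaddition of a diazo compound to an alkene.

Both reactions share the diazo molecule of their left-hand side, diazomethane, in which the methylene carbon C7 is doubly bonded to the central nitrogen N9, and N9 is bonded to the terminal nitrogen N8. N9 carries a formal positive charge and N8 a formal negative one. Beside this molecule stands an alkene with the double bond C4-C2, and C2 bears a methyl group in both reactions. The right-hand side of each reaction is one molecule, a five-membered ring of C4, C7, N9, N8 and C2. This ring has two bonds that the left-hand side lacks: C7-C4 and N8-C2. C4-C2 drops to a single bond, and C7-N9 drops to a single bond. No connection between atoms of the left-hand side is gone, while the formal charges on N9 and N8 are. The one group changed is the substituent on C4: a methyl group in the methyl member, and in the phenylthio member a phenylthio group, attached through its sulfur atom. On both sides of each reaction this group sits directly on C4, an atom whose bonds change.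

The same structures, optimised at B3LYP-D3(BJ)/def2-SVP, are used for both kinds of energy, and the harmonic frequencies come from that level; two reaction energies within 1.0 kcal/mol of each other are too close to call; otherwise the more negative one is named as the lower; the four reaction energies are computed at B3LYP-D3(BJ)/def2-SVP for the gas phase; both reaction energies are defined alike: the difference between the separate, relaxed molecules of the two sides, with the left-hand side subtracted; each free energy is that of ideal gases at 1 atm and 298.15 K; a product that is one molecule has less free motion than the two reactants had, and only the free energy counts that loss of entropy.

For the reaction energy in electronic energy the calculation returns -33.0 kcal/mol for the methyl member and -32.3 kcal/mol for the phenylthio member, 0.7 kcal/mol from each other: no lower member is named.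

The methyl member's reaction energy in free energy amounts to -15.2 kcal/mol, the phenylthio member's to -14.0 kcal/mol: the methyl member is lower in reaction energy by 1.2 kcal/mol.

The difference, the phenylthio member's reaction energy less the methyl member's, is what a formal exchange would cost or give: the phenylthio member's reaction forwards together with the methyl member's backwards.

On going from electronic energy to free energy the reaction energy of the methyl member shifts by +17.8 kcal/mol, the one of the phenylthio member by +18.3 kcal/mol; with its sign, the difference is +0.7 kcal/mol before and +1.2 kcal/mol after the change, 0.5 kcal/mol apart.

Within the class (132 counted pairs from 150 reactions), by size, reaction energies shift by 17.9 kcal/mol in the median and differences change by 0.4 kcal/mol; eight in ten differences change by no more than 0.8 kcal/mol; 92 pairs can be ranked in electronic energy, and in free energy the ranking is unchanged in 81, reversed in none and lost, as too close, in 11; this pair is one of the pairs counted for the class.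

Given a further pair from this class, no correction is applied: the difference in electronic energy is taken over in free energy, and eight times out of ten that misses by 0.8 kcal/mol or less; the ranking is kept in 81 of 92 ranked pairs; a difference changes by 0.4 kcal/mol in the median, a reaction energy on its own shifts by 17.9 kcal/mol: at least twice as much; the counts compare one setting with the other and give no verdict on the harmonic treatment.

Held against that rule, this pair's difference changes by 0.5 kcal/mol, within the rule's 0.8 kcal/mol; in electronic energy no lower member can be named, while in free energy the methyl member lies lower.

How often such an estimate holds was counted on some computed cases of the class; for further cases it may hold less often.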